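I begin with the groups beside the bond that turns. My first drawing is `c1(C)c[c:7]([c:2](-[c:1]2[c:3]3[n:4]c(C)cc(n3n[c:5]2C)N(CCC)CCC)[n:6]c1)OC`, case A. Around C1-C2 of case A, C5 bears a methyl group, C3 belongs to a fused ring, N6 is bare and C7 bears a methoxy group. My second drawing is `C(Oc1c[c:14]([c:13]([cH:8]c1)-[n:15]1[c:16]([CH3:9])nc2c(NC(C3CC3)C3CC3)nc([n:11][c:10]21)C)[O:17]C)(F)F`, case B. Next to the axis of case B, C16 bears a methyl group, C10 belongs to a fused ring, C14 bears a methoxy group and C8 bears a hydrogen.

I lay the two axes next to each other. Each joins a five-membered ring to a six-membered ring. Each five-membered ring is fused to a second six-membered ring. Each axis has four flanking atoms. Now the differences. In case A both ends of the axis are carbon atoms, and the six-membered ring on C2 is a pyridine ring. C1 sits in the five-membered ring. In case B the axis starts at a ring nitrogen, N15, and the six-membered ring on C13 is a benzene ring. C16 and C10 lie in the five-membered ring there, with C8 and C14 in the benzene ring. Which of the two turns costs more?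

The step, each time, is a rotation about the bond between two aromatic rings, by way of the flat form. Every bond stays in place on the way, and start and end are drawn alike. A neural network potential named OrbMol v2 supplied geometries and energies.

I take case A first. Going through the plane brings C3 of case A past N6 and C5 past C7. The twist of one ring against the other of case A moves from about 55° through 0° at the saddle point to about 55°. N4 sits in the fused six-membered ring, bonded to C3. At the saddle point, where C3 of case A meets N6, N4···N6 is down to 2.78 Å. I turn to the energy now. Gas-phase electronic energy is meant, measured from the first minimum. I read off an 8.1 kcal/mol barrier for case A. One starting conformer of each molecule was followed. The end of case A lies at 0.1 kcal/mol against the start, which counts as level. The potential stands in for ωB97M-V with def2-TZVPD.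

Case B comes next. At the transition state C16 of case B faces C8 and C10 faces C14. The angle between the two ring planes of case B goes from about 75° before the turn to 1° in the transition state and to about 75° after the turn. At the saddle point the torsion C16-N15-C13-C14 of case B comes to 180°. H9 belongs to the methyl group on C16, and H8 sits on C8. Where C16 of case B passes C8, the nearest approach is H9···H8 at 1.88 Å. N11 is bonded to C10, and O17 is the oxygen of the methoxy group on C14. At the transition state, where C10 of case B meets C14, N11···O17 is down to 2.51 Å. I also watch the axis itself and the angle at its nitrogen. N15-C13 of case B goes from 1.42 Å before the turn to 1.46 Å at the saddle point and to 1.42 Å after the turn. At the saddle point the angle C10-N15-C13 of case B comes to 132°; it is 126° before the turn and 126° after the turn. The second energy profile gives a saddle point 24.1 kcal/mol above the start for case B. The end of case B lies at 0.2 kcal/mol against the start, which counts as level.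

Now I set the two climbs side by side. The barrier of case B is 16.0 kcal/mol higher than that of case A. I look further out on the drawings. Case A has a nitrogen with two propyl groups on its fused six-membered ring, and a methyl group on its pyridine ring. Case B has an amino nitrogen on its fused six-membered ring, carrying a carbon with two cyclopropyl rings, and a difluoromethoxy group on its benzene ring. The molecules differ in more than the groups beside the axis. I note the route as well. One saddle point was found for each molecule, and more may exist.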